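Read as drawn, the reactant `C=[N:3][C@H:9](C)[CH2:5][NH:8]C` is a two-carbon chain with a nitrogen at each end. C9 is a stereocentre that carries a methyl group, a hydrogen and the imine nitrogen N3, which is doubly bonded to a terminal methylene group. C5 is a methylene carbon bonded to the amine nitrogen N8, and N8 bears a hydrogen and a methyl group. The products are the alkene `[CH2:5]=[CH:9]C` and `C=[N:3][NH:8]C`, in which the two nitrogens are joined. Three bonds are therefore made or lost. N8-N3 forms. C9-N3 breaks, and C5-N8 breaks. C9-C5 rises to a double bond. The reacting atoms N8, C5, C9 and N3 form a ring of four atoms at the transition state.

From these structures the forecaster reasoned that a four-membered arrangement would give poor orbital overlap for a synchronous motion, so the barrier should be well above that of ordinary six-centre pericyclic processes. The forecaster pictured the lone pair on N8 as the attacking partner and N3 as the site that would receive it. It reasoned that the nitrogen-nitrogen bond would build up first, and that C9-N3 would give way only afterwards. The forecaster thought of C9-N3 as a plain saturated single bond that should have no particular weakness. The forecaster concluded that the path would run in two stages through one saddle point. It expected the transition state to sit late, since it thought that considerable reorganisation would be complete before the last bond let go.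

Two conventions are needed for what comes next: energies are given in electronic energy at B3LYP-D3(BJ)/def2-SVP in the gas phase, unless something else is named, and a barrier is counted from the minimum at the reactant end of the path, and the bond orders are of Wiberg's kind, in the IAO basis.

The place to begin is the nitrogen-nitrogen distance on the way up, set against the two carbon-nitrogen bonds of the chain. In the calculation, 26% into the stretch of the path in which the bonds change, the electronic energy at B3LYP-D3(BJ)/def2-SVP in the gas phase stands at 78.1 kcal/mol above the minimum at the reactant end of the path; N8-N3 is 1.83 Å long (bond order 0.36), C9-N3 is 1.86 Å long (0.79), C5-N8 is 1.47 Å long (0.97).

Where does the top of the path lie? Along the computed path, the transition state comes at 45% of the stretch of the path in which the bonds change. The climb to it comes out as a barrier of 94.7 kcal/mol in electronic energy above the minimum at the reactant end of the path at B3LYP-D3(BJ)/def2-SVP in the gas phase. A single-point energy on the same geometry yields a barrier of 99.8 kcal/mol in electronic energy above the minimum at the reactant end of the path at ωB97M-V/def2-TZVP//B3LYP-D3(BJ)/def2-SVP in the gas phase. On the height of the climb, the blind forecast of 55.0 kcal/mol for the barrier in electronic energy above the minimum at the reactant end of the path at B3LYP-D3(BJ)/def2-SVP in the gas phase was 39.7 kcal/mol too low. Regarding the location of the saddle point among the bond changes: the blind forecast that the transition state would be late does not hold: judged by how far the bond changes have come, the transition state is central.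

Do the bonds change one after the other? For the two carbon-nitrogen bonds the computed bond orders give an answer: along the path C9-N3 changes before C5-N8. The new bond can be set against the same partner, and along the path C5-N8 lags behind N8-N3. For the remaining pair, the blind forecast that N8-N3 would change before C9-N3 along the path has the numbers leaning in its favour: the bond orders on the way up put N8-N3 ahead, though the lead is not wide enough on every measure for a firm call. The forecast that the path would run in two stages does not hold: the path runs in one stage.

What remains is to look at the four atoms close to the product end, where the alkene and the nitrogen-nitrogen fragment are separating. There, 98% into the stretch of the path in which the bonds change, the electronic energy at B3LYP-D3(BJ)/def2-SVP in the gas phase stands at 54.2 kcal/mol above the minimum at the reactant end of the path; N8-N3 is 1.38 Å long (bond order 1.08), C9-N3 is 2.55 Å long (0.02), C5-N8 is 2.24 Å long (0.06).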